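How close can a forecast made from the drawing alone come to the barrier and the transition state of this step?

Let us start with what the forecaster could see, and what not. It had the structures, the bonds that change, the level and the medium, and it had no number of the calculation. You begin from the same place as it did, the reaction as drawn: `COC(=O)[C@@:2]12[C@H](c3ccsc3)C[C@@H:9]([CH:3]=[CH:8]1)[O:4][C:1]2=O>>COC(=O)[C:2]1=[CH:8][CH:3]=[CH:9]C[C@H]1c1ccsc1.O=[C:1]=[O:4]`. As drawn, from left to right, this step is a retro-Diels-Alder loss of carbon dioxide from the bicyclic adduct of a 2-pyrone and an alkene.

Read the reactant slowly. C2 is a quaternary carbon: it carries the ester group, and it is bonded to C1, to C8 and to the ring carbon that bears the thienyl group. C1 is a carbonyl carbon and is tied to O4, and O4 sits on C9. The two atoms C1 and O4 therefore form a bridge between C2 and C9 across a six-membered carbon ring, and that ring also holds the double bond C8-C3. Two bonds break, C2-C1 and C9-O4, and the bridge leaves as carbon dioxide. In the remaining ring C8-C3 drops to a single bond, while C2-C8 and C3-C9 rise to double bonds. In the departing molecule O4-C1 rises to a double bond.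

What can be said of that with no computer at hand? The forecaster reasoned that the two breaking bonds would be unequal. It expected C9-O4 to be the longer at the transition state because the departing oxygen would become carboxylate-like and the adjacent alkene would assist. The forecaster argued that C1 would be reluctant to release C2 until the carbon-oxygen bond had stretched. Both bonds should be stretched past ordinary single-bond lengths and should stay short of full separation. The forecaster judged the step to be exothermic, with a very stable linear molecule leaving and a conjugated diene bearing an ester forming. That should place the transition state in the middle of the path. The barrier should come from the cost of stretching two sigma bonds before the new pi system could compensate. The forecaster concluded with a value for the barrier and one for each of the two lengths.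

Now turn to the calculation, one question at a time, and begin with the geometry. Take the bond from C2 to the carbonyl carbon. The optimised structures have a C2-C1 distance of 1.54 Å at the reactant end of the path and a C2-C1 distance of 1.82 Å at the transition state. The forecast of 2.05 Å for C2-C1 turned out 0.23 Å too long.

Now the bond to oxygen. The same two structures have a C9-O4 distance of 1.45 Å at the reactant end of the path and a C9-O4 distance of 2.15 Å at the transition state. The forecast of 2.15 Å for C9-O4 turned out exactly right, which counts as a hit.

Next comes a second measure of the same bonds, and by bond order is meant the Wiberg bond order in the IAO basis, by charge the IAO charge, at B3LYP-D3(BJ)/def2-SVP. The bond order of C2-C1 at the transition state, 0.56, is larger than that of C9-O4, 0.28. Around the ring and in the departing fragment, the calculation has a bond order of 1.23 for C2-C8 at the transition state, a bond order of 1.40 for C3-C9 and a bond order of 1.50 for O4-C1. The drawn ring double bond stands at a bond order of 1.48 for C8-C3.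

How far have the two breaking bonds come, measured against their whole change? C2-C1 has made 39% of its change in bond order, and C9-O4 has made 69% of its change in bond order. On average the two breaking bonds stand at 54% of their change in bond order. Now the look of the saddle point as a whole. The blind forecast that the transition state would be central holds: the saddle point is central. Along the path the bonds change in one stage.

That leaves the energies, and you can take them in the order of the question. The level is ωB97M-V/def2-TZVP//B3LYP-D3(BJ)/def2-SVP in the gas phase, the energies are given in electronic energy and a barrier is counted from the minimum at the reactant end of the path, unless something else is named. The step as a whole comes to a -10.0 kcal/mol reaction energy at ωB97M-V/def2-TZVP//B3LYP-D3(BJ)/def2-SVP in the gas phase, in electronic energy, between the minima at the two ends of the path. Then comes the climb to the saddle point. With the saddle point and the minima on both sides kept as optimised at B3LYP-D3(BJ)/def2-SVP, the barrier in electronic energy above the minimum at the reactant end of the path in the gas phase comes to 29.4 kcal/mol at B3LYP-D3(BJ)/def2-SVP, 37.1 kcal/mol at M06-2X/def2-TZVP, 34.1 kcal/mol at ωB97X-D/6-311+G(d,p), 36.6 kcal/mol at ωB97X-D/def2-SVP and 36.6 kcal/mol at ωB97M-V/def2-TZVP. The blind forecast of 33.0 kcal/mol for the barrier in electronic energy above the minimum at the reactant end of the path at ωB97M-V/def2-TZVP//B3LYP-D3(BJ)/def2-SVP in the gas phase turned out 3.6 kcal/mol too low.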